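Two bonds have to be made in `COC(=O)[C:8]#[N+:5][S-:1].C/[CH:6]=[N:4]/C>>COC(=O)[C:8]1=[N:5][S:1][N:4](C)[C@@H:6]1C`: C8-C6 and S1-N4. C6-N4 drops to a single bond. C8-N5 is drawn triple on the left and double on the right. The drawn product is a five-membered ring holding one sulfur and two nitrogen atoms, with the ester group on one ring carbon and a methyl group on the other. The step drawn here, read from left to right, is a 1,3-dipolar cycloaddition of a nitrile sulfide to an imine. This way round is one of two ways in which these two partners could add; calculation alone does not settle which way such partners take in an experiment.

What has to be known before any barrier for this step means anything? First, the structures it belongs to. The saddle point and the minima on both sides were optimised at B3LYP-D3(BJ)/def2-SVP, and every other level named below is a single point on those geometries. Two questions are open. How high is the barrier at each level? And how far does each value lie from the value at the geometry's own level?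

To fix the terms, here the level is B3LYP-D3(BJ)/def2-SVP in the gas phase, energies are told in electronic energy and a barrier is measured from the separated molecules, save where something else is named. The step has to pass a 9.2 kcal/mol barrier at B3LYP-D3(BJ)/def2-SVP in the gas phase, in electronic energy, above the separated molecules. Can that number stand without the name of its level? The single points are there to test it. The first of them yields an 18.5 kcal/mol barrier at B3LYP/6-31G(d)//B3LYP-D3(BJ)/def2-SVP in the gas phase, in electronic energy, above the separated molecules. The second, on the same structures, comes to a 9.6 kcal/mol barrier at B3LYP-D3(BJ)/6-31G(d)//B3LYP-D3(BJ)/def2-SVP in the gas phase, in electronic energy, above the separated molecules. The third brings a 13.4 kcal/mol barrier at M06-2X/6-31G(d)//B3LYP-D3(BJ)/def2-SVP in the gas phase, in electronic energy, above the separated molecules. The fourth brings a 14.1 kcal/mol barrier at M06-2X/6-311+G(d,p)//B3LYP-D3(BJ)/def2-SVP in the gas phase, in electronic energy, above the separated molecules.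

What about the two ends of the path? The same question applies to them, in the same order. The geometry's own level returns a -32.8 kcal/mol reaction energy at B3LYP-D3(BJ)/def2-SVP in the gas phase, in electronic energy, between the separate, relaxed molecules of the two sides. The first single point has a -24.1 kcal/mol reaction energy at B3LYP/6-31G(d)//B3LYP-D3(BJ)/def2-SVP in the gas phase, in electronic energy, between the separate, relaxed molecules of the two sides. The second has a -33.2 kcal/mol reaction energy at B3LYP-D3(BJ)/6-31G(d)//B3LYP-D3(BJ)/def2-SVP in the gas phase, in electronic energy, between the separate, relaxed molecules of the two sides. The third has a -40.3 kcal/mol reaction energy at M06-2X/6-31G(d)//B3LYP-D3(BJ)/def2-SVP in the gas phase, in electronic energy, between the separate, relaxed molecules of the two sides. The fourth has a -38.5 kcal/mol reaction energy at M06-2X/6-311+G(d,p)//B3LYP-D3(BJ)/def2-SVP in the gas phase, in electronic energy, between the separate, relaxed molecules of the two sides.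

Now the second question, taken level by level for the barrier of this one saddle point. For the first single point, going from B3LYP-D3(BJ)/def2-SVP to B3LYP/6-31G(d)//B3LYP-D3(BJ)/def2-SVP, in electronic energy in the gas phase, raises the barrier, counted from the separated molecules, by 9.3 kcal/mol. For the second, going from B3LYP-D3(BJ)/def2-SVP to B3LYP-D3(BJ)/6-31G(d)//B3LYP-D3(BJ)/def2-SVP, in electronic energy in the gas phase, moves the barrier, counted from the separated molecules, by 0.4 kcal/mol: the two values count as about the same. For the third, going from B3LYP-D3(BJ)/def2-SVP to M06-2X/6-31G(d)//B3LYP-D3(BJ)/def2-SVP, in electronic energy in the gas phase, raises the barrier, counted from the separated molecules, by 4.2 kcal/mol. And for the fourth, going from B3LYP-D3(BJ)/def2-SVP to M06-2X/6-311+G(d,p)//B3LYP-D3(BJ)/def2-SVP, in electronic energy in the gas phase, raises the barrier, counted from the separated molecules, by 4.9 kcal/mol.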